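As drawn in `C=[C:8]1[O:9][C:5](=O)[C@:7]1(C)C(=O)OCC>>C=[C:8]=[O:9].CCOC(=O)[C:7](C)=[C:5]=O`, the left side has a methyl group and an ethyl ester group on C7, a methylene end doubly bonded to C8, and a carbonyl oxygen on C5. The step drawn here, read from left to right, is a [2+2] cycloreversion of a 4-alkylidene beta-lactone to two ketenes.

What is the molecule on the left? `C=[C:8]1[O:9][C:5](=O)[C@:7]1(C)C(=O)OCC` is one molecule with one ring of four members, three carbons and one oxygen. In that ring, O9 is bonded to C8 and to C5, and C7 is bonded to C5 and to C8. C7 is drawn with a defined configuration.

What stands on the right? There are two separate molecules. One is the ketene `C=[C:8]=[O:9]`, a chain of a methylene end, C8 and O9, joined by two double bonds. The other is the ketene `CCOC(=O)[C:7](C)=[C:5]=O`, in which C7 bears the methyl group and the ethyl ester group and is doubly bonded to C5, and C5 is doubly bonded to its oxygen.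

Which bonds are gone? C7-C8 breaks and C5-O9 breaks, and neither molecule on the right has a ring.

Which bonds are new? C7-C5 rises to a double bond. O9-C8 rises to a double bond.

The comparison is of electronic energies in the gas phase; by reaction energy is meant the difference between the separate, relaxed molecules of the two sides; both levels are run on one set of geometries, from B3LYP-D3(BJ)/def2-SVP.

This step's reaction energy reads 19.7 kcal/mol at M06-2X/def2-TZVP and 22.1 kcal/mol at ωB97M-V/def2-TZVP, a shift of +2.4 kcal/mol.

Among the 54 steps counted for this class, the median shift is +1.3 kcal/mol and eight of ten fall between +0.9 kcal/mol and +2.4 kcal/mol; this step is among those counted and lies at the upper end of that span.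

On a further step of the class, the class's rule gives that step's reaction energy at ωB97M-V/def2-TZVP as the one at M06-2X/def2-TZVP plus 1.3 kcal/mol, usually to within 1.1 kcal/mol (how far that span reaches from its median); the margin is on the shift between the two levels alone, not on how accurate either level is.

On this step: 19.7 kcal/mol plus 1.3 kcal/mol gives 21.0 kcal/mol, against 22.1 kcal/mol at ωB97M-V/def2-TZVP; the difference, 1.1 kcal/mol, is inside the margin.

How often such an estimate holds was counted on some computed cases of the class; for further cases it may hold less often.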